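Look at the groups around the five-membered ring in this reaction: `C[C@:7]1([CH:3]=O)[CH:6]=[CH:2][CH:9]=[C:8]1C1CCC1>>C[C:7]1=[CH:6][CH:2]=[CH:9][C@@:8]1(C1CCC1)[CH:3]=O`. The step drawn here, read from left to right, is a [1,5]-sigmatropic shift of an acyl group around a cyclopentadiene ring. What sits on the reacting atoms? In the reactant, C7 is the one saturated ring carbon, and it bears a methyl group and the formyl group, whose carbon is C3. Its ring neighbour C8 bears a cyclobutyl group. C6, C2 and C9 each carry one hydrogen. Now walk round the ring, you will need it: C8 is joined by a double bond to C9, C9 by a single bond to C2, C2 by a double bond to C6, and C6 by a single bond to C7. So the four carbons C6, C2, C9 and C8 make up the diene, and C7 closes the ring as a stereocentre.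

Which bonds have to change? Begin at the formyl carbon. C3-C7 breaks and C3-C8 forms, in the same step, and C3 keeps its hydrogen and its oxygen on both sides of the arrow. And the double bonds of the ring? Four ring bonds change their order. C8-C9 drops to a single bond, and C2-C6 drops to a single bond. C7-C6 rises to a double bond, and C9-C2 rises to a double bond. The methyl group stays on C7, and the cyclobutyl group stays on C8.

What is new in the product? C8 is now the saturated ring carbon and the stereocentre, bearing the cyclobutyl group and the formyl group, while C7, with its methyl group, stands at one end of a new diene made up of C7, C6, C2 and C9. Counted from the reactant at its lowest located minimum; in this class one molecule passes through the saddle point; all at B3LYP-D3(BJ)/def2-SVP, geometries and harmonic frequencies too, as an ideal gas at 298.15 K and 1 atm. From electronic to Gibbs free energy a barrier adds three changes: zero-point energy, thermal enthalpy, and entropy times minus the temperature. The barrier goes from 26.6 kcal/mol in electronic energy to 25.7 kcal/mol in free energy: by -0.9 kcal/mol. 145 reactions counted for the class: a median correction of -0.6 kcal/mol, four in five between -1.4 kcal/mol and +0.1 kcal/mol; here it lies inside that range. A margin of 0.8 kcal/mol around the electronic barrier less 0.6 kcal/mol took in at least four in five of these reactions: keep it for a further reaction. Here: 26.6 kcal/mol less 0.6 kcal/mol leaves 26.0 kcal/mol, against 25.7 kcal/mol computed: 0.3 kcal/mol apart, inside the margin.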